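What could the forecaster see? It had the drawn structures, the bonds that change, the level, the medium and what was asked. It had no number of the calculation. The reaction, with its reacting atoms labelled, stands as `[N:7](C)(CC(=O)N(C)[C@H]1COc2ccccc2-c2c(C3CCCCC3)c3c(cc(C(=O)O)cc3)n2C1)C.c1c([CH2:1][Br:2])ccc(c1)F>>C1CCCC(C1)c1c2-c3c(cccc3)OC[C@H](N(C(=O)C[N+:7]([CH2:1]c3ccc(F)cc3)(C)C)C)Cn2c2c1ccc(C(O)=O)c2.[Br-:2]`. The change drawn is a substitution of halide by a tertiary amine.

What can be read off the drawing? On the left stand two neutral molecules: the substrate, whose N7 bears two methyl groups and a methylene group bonded to an amide carbonyl, and the fluorobenzyl bromide, whose C1 bears Br2 and the ring. On the right stand an ammonium cation and a bromide anion. N7-C1 forms and C1-Br2 breaks. The drawing holds no height and no length, so what can be reasoned from it?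

The forecaster reasoned that making a cation and an anion from two neutral partners would be costly. It expected the open benzylic carbon and the good leaving group to soften that cost. It thought the amide carbonyl would make N7 somewhat less nucleophilic. It reasoned that the large scaffold could stabilize the ion-pair-like transition state. The forecaster reasoned that bringing two molecules together would add a further cost in free energy. The forecaster argued that the charge separation would demand a stretched C1-Br2. It expected N7-C1 to be fairly advanced at the transition state and clearly longer than the bond in the product.

Before any height can be asked for, the terms must be fixed: the scale is gas-phase free energy (low modes treated after Grimme, 1 atm and 298 K), from the isolated molecules, where nothing else is named. OrbMol v2 (a neural network potential) supplied the energies and structures.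

How high is the climb, then? The calculation arrives at a barrier of 31.4 kcal/mol. The blind guess of 26.0 kcal/mol for the barrier came out 5.4 kcal/mol too low. One initial conformer lies behind the barrier.

A height is one number, and the geometry needs its own. One convention has to be stated for the two bonds: GFN2-xTB gave charges and Wiberg bond orders.

What is the yardstick for the new bond? It is N7-C1 measuring 1.54 Å at the product end of the path. The optimised structure has a bond order of 0.33 for N7-C1 at the saddle point and N7-C1 measuring 2.03 Å in the transition structure. The guess of 2.08 Å for N7-C1 turned out 0.05 Å too long.

The breaking bond raises the same two questions. Its yardstick is C1-Br2 measuring 1.95 Å in the path's first minimum. The computed geometry carries a bond order of 0.46 for C1-Br2 at the saddle point and C1-Br2 measuring 2.56 Å at the saddle. The guess of 2.50 Å for C1-Br2 lay 0.06 Å too short. The potential was trained to match ωB97M-V with def2-TZVPD.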